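A forecaster in this case saw the structures, the bonds that change, the level and the medium. It could read which atoms carry which groups, and it could see no energy, length or bond order from the calculation. The step as drawn is `O=c1o[cH:2][cH:4][cH:8][c:1]1F.c1coc([C:7]#[CH:6])n1>>O=C1O[C@@H:2]2[CH:4]=[CH:8][C@@:1]1(F)[C:7](c1ncco1)=[CH:6]2`. As drawn, from left to right, this step is a Diels-Alder reaction of a 2-pyrone with an alkyne. Here partner A is `O=c1o[cH:2][cH:4][cH:8][c:1]1F`, which bears C1, C2, C4 and C8, and partner B is `[CH:6]#[C:7]c1ncco1`, which bears C6 and C7.

The drawing shows two new bonds. C1-C7 forms between the fluorine-bearing ring carbon next to the carbonyl group and the alkyne carbon that carries the oxazole. C2-C6 forms between the ring carbon attached to the ring oxygen and the terminal alkyne carbon. In the product as drawn, C8-C4 and C7-C6 are double bonds, and the carbonyl carbon and the ring oxygen span C1 and C2 as a bridge.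

The forecaster reasoned that the ring oxygen would donate into C2 and so mistook C2 for the donor end, although that donation in fact enriches C4 and C1; it also reasoned that the oxazole would withdraw from the alkyne, leaving C6 as the electrophilic end. From that mistaken view of C2, it reasoned that this pairing would match donor with acceptor and should carry the shorter of the two forming bonds. The forecaster argued that C1-C7 would join two substituted carbons, one bearing fluorine and one bearing the oxazole. The forecaster judged that the fluorine would lower the nucleophilicity of C1, and it expected that bond to lag. A length for each forming bond was guessed on this reasoning by the forecaster, who expected C1-C7 to be noticeably longer at the saddle point. The forecaster assumed that the barrier would have to pay for disrupting the pyrone ring and for bending the linear alkyne. It reasoned that neither the fluorine nor the oxazole would do much to ease that cost, and it guessed a figure for the barrier above the complex of the two partners. The forecaster pictured both bonds forming in the same step with a moderate exothermic drive, and it expected a central transition state.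

The calculation begins with the shape of the path. The path has a single stage, and its saddle point carries a single imaginary frequency of 512i cm-1. The optimised structure has C1-C7 at 2.56 Å at the transition state. The forecast of 2.50 Å for C1-C7 came out 0.06 Å too short, which counts as a hit. The other forming bond stands in the same structure with C2-C6 at 2.00 Å. The forecast of 2.15 Å for C2-C6 came out 0.15 Å too long, which counts as a hit. For comparison, the other end of the path has C1-C7 at 1.54 Å at the product end of the path and C2-C6 at 1.51 Å.

Lengths alone do not describe the electronic change, and a second measure is needed. Bond orders are Wiberg bond orders in the IAO basis and charges are IAO charges, at B3LYP-D3(BJ)/def2-SVP. The saddle point has a C1-C7 bond order of 0.18 at the transition state and a C2-C6 bond order of 0.46. C1-C7 has made 19% of its change in bond order, and C2-C6 has made 46% of its change in bond order. The two forming bonds have made 32% of their change in bond order on average. The blind forecast that the transition state would be central does not hold: the transition state is early. The bonds of the ring in partner A can be read at the same point, which has a C8-C4 bond order of 1.43 at the transition state, a C1-C8 bond order of 1.41 and a C4-C2 bond order of 1.32. In the former alkyne unit the calculation gives a C7-C6 bond order of 2.37. The motion across the saddle point can be read in the same terms: of the stretching of the two forming bonds in the imaginary mode, C2-C6 makes up 85%.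

The energies remain. For these, barriers are counted from the complex of the two partners; unless something else is named they are given in electronic energy, in the gas phase, at ωB97M-V/def2-TZVP//B3LYP-D3(BJ)/def2-SVP. For the whole step the calculation gives a reaction energy in electronic energy between the minima at the two ends of the path at ωB97M-V/def2-TZVP//B3LYP-D3(BJ)/def2-SVP in the gas phase that comes to -36.0 kcal/mol. The cost of reshaping the two molecules comes next, and the electronic distortion energy of partner B at B3LYP-D3(BJ)/def2-SVP in the gas phase, 11.2 kcal/mol, is smaller than that of partner A, 19.2 kcal/mol. The 19.2 kcal/mol of electronic energy to distort partner A, the 11.2 kcal/mol of electronic energy to distort partner B and the electronic interaction energy of -15.0 kcal/mol between them add up to the barrier of 15.4 kcal/mol in electronic energy above the separated molecules at B3LYP-D3(BJ)/def2-SVP in the gas phase. The climb from the complex comes out as a 26.5 kcal/mol barrier in electronic energy above the complex of the two partners at ωB97M-V/def2-TZVP//B3LYP-D3(BJ)/def2-SVP in the gas phase. The blind forecast of 27.0 kcal/mol for the barrier in electronic energy above the complex of the two partners at ωB97M-V/def2-TZVP//B3LYP-D3(BJ)/def2-SVP in the gas phase came out 0.5 kcal/mol too high, which counts as a hit.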